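`COc1ccc([C:2](C)(C)[C:3](=[O:7])[N-:9][Br:4])cc1`

Right, structures. I read what is drawn. C3 is a carbonyl carbon, with a double bond to O7. It also carries N9, and N9 carries Br4. N9 bears the formal negative charge of the anion. On its other side C3 is bonded to C2. That carbon has no hydrogen: it holds two methyl groups and a benzene ring, and the ring has a methoxy group at the position opposite C2.

Here is the reaction: `COc1ccc([C:2](C)(C)[C:3](=[O:7])[N-:9][Br:4])cc1>>COc1ccc([C:2](C)(C)[N:9]=[C:3]=[O:7])cc1.[Br-:4]`. As drawn, from left to right, this step is a Hofmann rearrangement of an N-haloamide anion to an isocyanate and a halide ion.

Now I compare the two sides atom by atom. C2 is bonded to C3 on the left and to N9 on the right. So C2-N9 forms and C2-C3 breaks. N9-Br4 breaks too, and Br4 stands alone on the right as an anion. That makes one bond formed and two broken. C3 keeps O7 and N9, and C3-N9 rises to a double bond. On the right C3 is bonded to N9 and O7 alone, and it is the central carbon of a chain of nitrogen, carbon and oxygen. The methyl groups, the ring and the methoxy group are the same on both sides.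

I need my terms fixed now. Unless the sentence names something else, read every energy as electronic energy at B3LYP-D3(BJ)/ma-def2-SVP (with p functions on hydrogen) in a conductor-like polarizable continuum model of water and every barrier as measured from the minimum at the reactant end of the path; the geometries were optimised in that medium too. Also, by bond order is meant the Wiberg bond order in the IAO basis.

I take the path now. The path runs in one stage.

I start up the climb. My eye goes to N9-Br4, then to C2-C3 and C2-N9. The point at 24% of the stretch of the path in which the bonds change has an electronic energy at B3LYP-D3(BJ)/ma-def2-SVP (with p functions on hydrogen) in a conductor-like polarizable continuum model of water of 10.9 kcal/mol above the minimum at the reactant end of the path, with 2.33 Å for C2-N9 (bond order 0.11), 1.75 Å for C2-C3 (0.64), 2.39 Å for N9-Br4 (0.54).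

Now the saddle point itself. Where does the transition state lie along the stretch? The transition state comes at 31% of the stretch of the path in which the bonds change. How high does it stand? The calculation gives a barrier of 11.9 kcal/mol at B3LYP-D3(BJ)/ma-def2-SVP (with p functions on hydrogen) in a conductor-like polarizable continuum model of water, in electronic energy, above the minimum at the reactant end of the path. Beside it stands a barrier of 18.7 kcal/mol at ωB97M-V/def2-TZVP//B3LYP-D3(BJ)/ma-def2-SVP (with p functions on hydrogen) in a conductor-like polarizable continuum model of water, in electronic energy, above the minimum at the reactant end of the path.

How far have the bonds come there on average? Judged by how far the bond changes have come at the transition state, 39% on average (under 40% early, over 60% late), the transition state is early; the per cent of the stretch says where it lies on the way, which is another measure. Which bond has come furthest at that point? At the transition state, C2-N9 is less advanced than N9-Br4, and at the transition state, C2-C3 is less advanced than N9-Br4. Do the bonds change together or one after the other? Along the path C2-N9 lags behind N9-Br4, and along the path C2-N9 lags behind C2-C3.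

I commit to that and move on. I pass the saddle point. The bond to watch now is C2-N9, the new bond. The point at 98% of the stretch of the path in which the bonds change has an electronic energy at B3LYP-D3(BJ)/ma-def2-SVP (with p functions on hydrogen) in a conductor-like polarizable continuum model of water of 31.1 kcal/mol below the minimum at the reactant end of the path, with 1.54 Å for C2-N9 (bond order 0.83), 2.23 Å for C2-C3 (0.04), 3.25 Å for N9-Br4 (0.01). At 98% of that stretch the path is not yet at its end: the energy there lies 14.9 kcal/mol above the minimum at the product end of the path. For the whole step the calculation finds a -46.0 kcal/mol reaction energy at B3LYP-D3(BJ)/ma-def2-SVP (with p functions on hydrogen) in a conductor-like polarizable continuum model of water, in electronic energy, between the minima at the two ends of the path.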